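Trust the drawing and nothing else at the start: `C1CC1[N+:2](=[CH2:9])[O-:8].CC(=O)OCC[C:4]#[CH:7]>>CC(=O)OCC[C:4]1=[CH:7][O:8][N:2](C2CC2)[CH2:9]1`. N2 carries a cyclopropyl group and a formal positive charge. It is bonded to O8, which has a formal negative charge, and by a double bond to C9, a methylene end with two hydrogens and no other group. In the other partner, C4 and C7 are joined by a triple bond. C7 is the terminal carbon and bears a single hydrogen. C4 bears a two-carbon chain, and that chain ends in an oxygen of the ester group. The ester group and the three-membered ring are drawn unchanged on the right-hand side. Two bonds form as drawn: C9-C4 and O8-C7. C9-N2 drops to a single bond. C4-C7 is drawn triple on the left and double on the right. The product holds a five-membered ring with nitrogen and oxygen as neighbours, and the ester chain stays on a ring carbon.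

The step drawn here, read from left to right, is a 1,3-dipolar cycloaddition of a nitrone to an alkyne.

The drawing says nothing about heights or distances along the way, and a sceptic wants both. What follows is electronic energy at B3LYP-D3(BJ)/def2-SVP in the gas phase, with each barrier counted from the complex of the two partners, wherever nothing else is named. By bond order is meant the Wiberg bond order in the IAO basis.

Now the pairs C9 and C4, O8 and C7. At a point on the climb, how far apart does each pair stand, and what does the energy say? At 24% of the stretch of the path in which the bonds change, the electronic energy at B3LYP-D3(BJ)/def2-SVP in the gas phase is 14.8 kcal/mol above the complex of the two partners, with C9-C4 at 2.35 Å (bond order 0.17), O8-C7 at 2.27 Å (0.17).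

Where, then, does the transition state lie? 41% of the stretch of the path in which the bonds change lies before the transition state. How high does it stand? The calculation finds a barrier that comes to 18.3 kcal/mol above the complex of the two partners, in electronic energy at B3LYP-D3(BJ)/def2-SVP in the gas phase. Beside that figure stands a barrier that comes to 21.1 kcal/mol above the complex of the two partners, in electronic energy at ωB97M-V/def2-TZVP//B3LYP-D3(BJ)/def2-SVP in the gas phase. The path has a single stage.

What of the two forming bonds at that saddle point: how far have they come? At the transition state the two forming bonds stand, on average, at 35% of their change in bond order; under 40% counts as early and over 60% as late, so it is early; the per cent of the stretch measures something else, the place on the way.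

Take nobody's word for the new ring: where the stretch runs out, are C9-C4 and O8-C7 bonds in their own right? At 96% of the stretch of the path in which the bonds change, the electronic energy at B3LYP-D3(BJ)/def2-SVP in the gas phase is 25.1 kcal/mol below the complex of the two partners, with C9-C4 at 1.55 Å (bond order 0.96), O8-C7 at 1.50 Å (0.96). The path goes on beyond the point at 96% of that stretch: the energy there is still 11.4 kcal/mol above the minimum at the product end of the path. In the calculation, the path carries a reaction energy that comes to -36.5 kcal/mol between the minima at the two ends of the path, in electronic energy at B3LYP-D3(BJ)/def2-SVP in the gas phase.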